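`[Pd:1](<-[C:6]1N(C(C)C)C=CN1C(C)C)([Br:2])[C@H:4]([CH2:3]c1ccc([C@]23CCC(=O)N3CCCO2)cc1Cl)C(=O)OC`

The organic partner is an alkyl chain held on Pd1 through C4. C4 carries a methyl ester, and its neighbour C3 carries H3 and a benzene ring. That ring bears a chlorine beside the point of attachment and, across from it, a fused bicyclic lactam whose second ring contains an oxygen. The step is `[Pd:1](<-[C:6]1N(C(C)C)C=CN1C(C)C)([Br:2])[C@H:4]([CH2:3]c1ccc([C@]23CCC(=O)N3CCCO2)cc1Cl)C(=O)OC>>[PdH:1]<-1(<-[CH:4](=[CH:3]1c1ccc(cc1Cl)[C@]12CCC(=O)N2CCCO1)C(=O)OC)(<-[C:6]1N(C(C)C)C=CN1C(C)C)[Br:2]`. What happens here is the loss of a beta hydrogen from a palladium alkyl to the metal. In the drawing Pd1-H3 forms while C3-H3 breaks; C3 joins Pd1 as part of the bound alkene. Structures and energies were taken from OrbMol v2, which is a neural network potential. Around the metal, the drawing and the starting form give this picture: the ligands on Pd1 at the start include a diisopropyl imidazolylidene carbene and bromide. At the start H3 and C3 are held by Pd1 in an agostic contact that is not drawn.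

A blind forecast, given the kind of step, the drawing and a short note on the start, with no number, took the start as already primed, its C3-H3 bond leaning on an open site of the neutral palladium. It reasoned that H3 had only to cross to Pd1 while C3 and C4 swung side-on, and that with no ligand leaving and no large reorganisation the barrier would be small. It judged that the strongly donating carbene opposite C4 weakened the Pd1-C4 bond, and that the incoming hydride would land comfortably opposite bromide. It weighed the ester, which made C4 a poorer donor held tightly to the metal, yet which joined the aryl ring in giving an electron-poor alkene ready to accept back-donation. It took the chlorine as a mild twist on the ring and the remote lactam as nearly idle. Trading the agostic contact and a strong carbon-hydrogen bond for a metal hydride and a side-on alkene, it placed the end slightly uphill. It therefore pictured a late, product-like transition state, with Pd1-H3 almost formed and C3-H3 far stretched.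

C3-H3 is 1.19 Å in the reactant form and 1.67 Å at the saddle point. For C3-H3 at the saddle the forecast was 1.48 Å, 0.19 Å too short. Pd1-H3 moves from 1.56 Å at the saddle to 1.54 Å in the product form. The guess of 1.58 Å for Pd1-H3 at the saddle lay 0.02 Å too long. Pd1-C3 is 2.30 Å in the reactant form and 2.22 Å in the transition structure. Pd1-C4 moves from 2.04 Å in the reactant form to 2.14 Å at the transition state and to 2.24 Å in the product form. C4-C3 goes from 1.49 Å through 1.41 Å in the transition structure to 1.37 Å. Pd1-C6 is 2.07 Å in the reactant form, 2.03 Å in the transition state and 1.99 Å in the product form. OrbMol v2 was fitted to ωB97M-V/def2-TZVPD; a small network taught at that level on similar steps corrected its electronic energies. At the saddle point Pd1-Br2 measures 2.49 Å; it is 2.44 Å in the reactant form and 2.54 Å in the product form. Gas-phase electronic energy is meant, counted from the starting form, where nothing else is named. The path takes a climb of 2.6 kcal/mol in electronic energy to the saddle point. The barrier rests on a single starting conformer. The guess for the barrier in electronic energy, 4.5 kcal/mol, proved 1.9 kcal/mol too high. The same point carries a free energy barrier of 1.3 kcal/mol at 298 K and one atmosphere (Grimme's treatment of low modes). Thermal terms were taken from the potential without the correction. Counted from the start, the final form is 1.1 kcal/mol lower in electronic energy. On end minus start in electronic energy the forecaster gave 3.0 kcal/mol, which is 4.1 kcal/mol too high. In free energy at 298 K, end minus start is -2.3 kcal/mol. One barrier of the step, forward or back, lies near the method's error. Zero-point energy is left out of the electronic energies, while a hydrogen moves in this step. At the end the two groups on the bound alkene stand on opposite sides of the double bond. On Pd1, C4 lies opposite C6 at the start and the former H3 opposite Br2 at the end; forms with the ligands rearranged were not examined. The other steps of the cycle were not calculated.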